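Two bonds have to break and none has to form in `CC[C@@H]1[C@@H](C(=O)OC)[C@:6]2(C)[N:5]=[N:4][C@H:2]1[N:9]=[N:8]2>>CC[C@@H]1[C@@H](C(=O)OC)[C:6](C)=[N:5][N:4]=[CH:2]1.[N:9]#[N:8]`: C6-N8 and C2-N9. The reactant is a bicycle with C2 and C6 as its bridgeheads. Three bridges join them: N4 and N5 linked by a nitrogen-nitrogen double bond, N8 and N9 linked in the same way, and a two-carbon bridge. C6 carries a methyl group and C2 a hydrogen. In the two-carbon bridge, the carbon bound to C6 bears the ester group and the carbon bound to C2 bears the ethyl group. The three bridges make three six-membered rings, and one of these runs through C6, N5, N4, C2, N9 and N8. Three electron pairs shift around that ring. The pair of C6-N8 passes to N8 and N9, and N8-N9 rises to a triple bond. The pair of C2-N9 passes to C2 and N4, and C2-N4 rises to a double bond. The pi pair of N4-N5 passes to N5 and C6: N4-N5 drops to a single bond and C6-N5 rises to a double bond. N8 and N9 leave the bicycle as dinitrogen, `N#N`. What stays is the six-membered ring of `CC[C@H]1[CH:2]=[N:4][N:5]=[C:6](C)[C@@H]1C(=O)OC`, in which N4 and N5 are neighbours and each is doubly bonded to its carbon. The ester and ethyl groups stand on carbons that keep all their bonds. C2 and C6 are stereocentres in the reactant, and the two bridge carbons are the stereocentres left in the product. How high is the barrier of this step?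

Energies are electronic, at B3LYP-D3(BJ)/def2-SVP; the barrier is counted from the minimum at the reactant end of the path; each number in a solvent rests on single points at the gas-phase geometries and is set against the gas phase; 0.5 kcal/mol or less counts as about the same. For this loss of dinitrogen the calculation gives a barrier of 9.4 kcal/mol in the gas phase. The conductor-like model raises the barrier by 0.2 kcal/mol in acetonitrile and raises it by 0.2 kcal/mol in toluene: both count as about the same as in the gas phase. SMD raises the barrier by 0.6 kcal/mol in acetonitrile and raises it by 0.3 kcal/mol in toluene: the second counts as about the same as in the gas phase. Which of the two continuum models is used, the conductor-like one or SMD, moves the barrier by no more than 0.5 kcal/mol for either solvent. The charges are IAO charges. The labelled atoms are the bridgehead carbons C2 and C6 and the four nitrogens N4, N5, N8 and N9, and at them C6-N8 and C2-N9 break, C6-N5 and C2-N4 rise to double bonds, N8-N9 rises to a triple bond and N4-N5 drops to a single bond. At the transition state the labelled atoms bear about as much charge, signs aside, as at the reactant end of the path. In every 100 steps computed alike whose labelled atoms bear about as much charge, signs aside, at the transition state, acetonitrile in the conductor-like model lowers the barrier in 47, raises it in 18 and leaves it about the same in 35: this step belongs to the 35 with about the same barrier; in SMD acetonitrile raises this step's barrier.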